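I start with what is drawn. `c1ccc([C:3]#[N+:8][CH2-:2])cc1` carries a phenyl ring on C3. C3 is joined to N8, and N8 is joined to C2, a methylene end with two hydrogens and no other group. `c1csc([C:6]#[CH:5])c1` carries a thienyl ring on C6. C5, the other carbon of the triple bond, has only its hydrogen. So each molecule brings one substituted reacting carbon and one unsubstituted one.

The reacting ends are C3 and C2 on one side, C5 and C6 on the other. N8 stays between C3 and C2. Two new bonds must form, and the alkyne carbons can meet those ends in two ways. That is the fork. The substituted carbon at unsubstituted carbon path is drawn as `c1ccc([C:3]#[N+:8][CH2-:2])cc1.c1csc([C:6]#[CH:5])c1>>c1ccc([C:3]2=[N:8][CH2:2][C:6](c3cccs3)=[CH:5]2)cc1`. Its new bonds are C3-C5 and C2-C6. The thienyl-bearing carbon ends up joined to the methylene carbon. The substituted carbon at substituted carbon path is drawn as `c1ccc([C:3]#[N+:8][CH2-:2])cc1.c1csc([C:6]#[CH:5])c1>>c1ccc([C:3]2=[N:8][CH2:2][CH:5]=[C:6]2c2cccs2)cc1`. Its new bonds are C3-C6 and C2-C5. Here the phenyl-bearing carbon and the thienyl-bearing carbon become neighbours in the ring. Both products are five-membered rings holding one nitrogen. In both, the bond between the alkyne carbons is drawn double, and the carbon-nitrogen bond in the ring is drawn double as well. The two products are isomers. They differ in where the thienyl ring stands.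

What should separate the two paths? The forecaster pictured C2 as the nucleophilic end of its molecule, probably mistakenly, since in a nitrile ylide like this one that end is usually the nitrile carbon, C3. It reasoned that the thienyl ring would push the largest lobe of the alkyne's empty orbital onto C5. The forecaster thought that the thienyl ring would also stabilise any radical or anionic character developing on C6. It argued that C2 should therefore attack C5 and that C3 should then close on C6. The other path would ask C2 to bond at the carbon with the smaller lobe. It would also leave the developing character on C5, where nothing should stabilise it. The forecaster expected that the path joining C2 to C5 and C3 to C6 would have the lower barrier. It guessed a size for the gap between the two barriers as well.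

Unless something else is named, an energy here is an electronic energy at ωB97M-V/def2-TZVP on geometries from B3LYP-D3(BJ)/def2-SVP in the gas phase and a barrier is counted from the separated molecules. As to the two barriers, the blind forecast that the substituted carbon at substituted carbon path would have the lower barrier holds: the barrier in electronic energy above the separated molecules at ωB97M-V/def2-TZVP//B3LYP-D3(BJ)/def2-SVP in the gas phase on the substituted carbon at substituted carbon path, 6.6 kcal/mol, is lower than that on the substituted carbon at unsubstituted carbon path, 8.7 kcal/mol. The blind forecast of 2.0 kcal/mol for the gap by which the substituted carbon at substituted carbon path would lie below the other, both barriers taken in electronic energy above the separated molecules at ωB97M-V/def2-TZVP//B3LYP-D3(BJ)/def2-SVP in the gas phase, came out 0.1 kcal/mol too small, which counts as a hit. In the calculation, the barrier in electronic energy above the separated molecules at ωB97M-V/def2-TZVP//B3LYP-D3(BJ)/def2-SVP in the gas phase of the substituted carbon at unsubstituted carbon path lies 2.1 kcal/mol above that of the substituted carbon at substituted carbon path. The substituted carbon at substituted carbon path is favoured over the substituted carbon at unsubstituted carbon path, of the paths computed.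

Now I follow each path to its saddle point. The charges are IAO charges and the bond orders are of Wiberg's kind, in the IAO basis, at B3LYP-D3(BJ)/def2-SVP. The transition state is early in both paths.

I take the substituted carbon at unsubstituted carbon path and read its two new bonds. C3-C5 at the transition state of the substituted carbon at unsubstituted carbon path, 2.33 Å, is shorter than C2-C6, 2.66 Å. The alkyne carbons there carry a charge of -0.21 e on C5 at the transition state of the substituted carbon at unsubstituted carbon path and a charge of -0.08 e on C6.

I turn to the other path and ask the same two things. C3-C6 at the transition state of the substituted carbon at substituted carbon path, 2.55 Å, is longer than C2-C5, 2.41 Å. The alkyne carbons there carry a charge of -0.23 e on C5 at the transition state of the substituted carbon at substituted carbon path and a charge of -0.06 e on C6.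

The other molecule still needs a look. For its two reacting ends, the two paths are about the same in the charge on C3 and the charge on C2, all at the transition state.

I move on to the two product rings. For these, the reaction energy in electronic energy between the separate, relaxed molecules of the two sides at ωB97M-V/def2-TZVP//B3LYP-D3(BJ)/def2-SVP in the gas phase on the substituted carbon at substituted carbon path, -95.3 kcal/mol, is higher than that on the substituted carbon at unsubstituted carbon path, -98.2 kcal/mol.

One more pair of barriers remains. The barrier in electronic energy above the separated molecules at B3LYP-D3(BJ)/def2-SVP in the gas phase on the substituted carbon at substituted carbon path, 3.0 kcal/mol, is lower than that on the substituted carbon at unsubstituted carbon path, 4.8 kcal/mol.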